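I begin with what is drawn: `c1c(OC)c(c2[nH]nc(C(c3cc(OC)c(c(OC)c3)OC)=O)c2c1)[C:8]#[CH:6].C1(CCCCC1)[N:9]=[N+:3]=[N-:7]>>[n:3]1[n:9]([c:8](-c2c3c(ccc2OC)c(C(=O)c2cc(OC)c(c(c2)OC)OC)n[nH]3)[cH:6][n:7]1)C1CCCCC1`.

I read the left side. The substrate carries a terminal alkyne. C6 bears the terminal hydrogen, and C8 sits on a ring carbon of the substrate. The cyclohexyl azide is a chain of three nitrogens, N9, N3 and N7. The cyclohexyl ring stands on N9.

I read the right side. The product holds a new five-membered ring. Its atoms are C8, C6, N7, N3 and N9. So C6-N7 forms and C8-N9 forms. The cyclohexyl ring on N9 now stands beside C8, which keeps its bond to the substrate's ring.

The reaction is a cycloaddition of an azide to a terminal alkyne that gives the 1,5-triazole.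

The forecaster had the drawings, the bonds that change, the method and what was asked, and no number. The forecaster reasoned that both new bonds would form in one step. It thought the cost would come mainly from distortion. It expected the azide to bend and the alkyne to bend at both carbons. The forecaster thought the aryl group on C8 could lower the barrier a little.

Then came the opposing argument. The forecaster reasoned that the cyclohexyl group on N9 would have to approach a carbon carrying a substituted ring. It expected that ring to twist and its conjugation to weaken. It also thought part of the attraction between the two partners would be lost at the saddle point. The forecaster concluded that these effects would push the barrier up.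

The same argument went into the two distances. The forecaster reasoned that the groups around C8 would make C8-N9 lag. It expected C6-N7 to run ahead because C6 would be open to N7.

Now I need energies. I fix the terms: the zero is the complex of the two partners, in gas-phase electronic energy. The source of both geometries and energies is a neural network potential, OrbMol v2. The potential aims to copy ωB97M-V/def2-TZVPD. A small network taught on like steps at the potential's target DFT level corrected geometries and energies alike.

I go to the height of the step. The computation finds a 26.3 kcal/mol barrier. The blind forecast of 25.0 kcal/mol for the barrier came out 1.3 kcal/mol too low. The start is one located arrangement of the partners, in one conformer, which need not be the lowest.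

For the whole step I write down a -64.2 kcal/mol reaction energy, from one end of the path to the other.

Next I want the bonds, so I define my measure. Bond orders (Wiberg) and charges were computed with GFN2-xTB.

I start with the two new contacts. The saddle point has a C6-N7 bond order of 0.30 at the saddle point and a C8-N9 bond order of 0.22. I move to the alkyne carbons, where I read a C6-C8 bond order of 2.51. The azide chain shows an N9-N3 bond order of 1.46 and an N3-N7 bond order of 2.07.

Now the distances. I take the product as my reference, with a C6-N7 separation of 1.35 Å at the end of the path and a C8-N9 distance of 1.36 Å at the path's end.

I return to the saddle point. The computed structure has a C6-N7 length of 2.10 Å in the transition structure. For this contact, the forecast of 2.06 Å for C6-N7 was 0.04 Å too short.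

One distance remains. The computed structure has a C8-N9 length of 2.20 Å at the transition state. The forecast of 2.30 Å for C8-N9 was 0.10 Å too long. The drawing leaves out a hydrogen bond from a hydrogen on nitrogen of the substrate to N9, present at the start.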